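`Brc1ccc(/[CH:6]=[CH:2]/[CH2:3][B:4]2OCCO2)cc1`

What does exchanging the 4-bromophenyl group on C6 for a trifluoromethoxy group do to the shift of boron from C3 to C6?

The answer starts from the structures. In `Brc1ccc(/[CH:6]=[CH:2]/[CH2:3][B:4]2OCCO2)cc1>>Brc1ccc([C@H:6]([CH:2]=[CH2:3])[B:4]2OCCO2)cc1` C6 bears the 4-bromophenyl group and a double bond to C2, while C3 is a methylene end that holds B4, the boron atom in a ring with two oxygens. In `FC(F)(F)O/[CH:6]=[CH:2]/[CH2:3][B:4]1OCCO1>>FC(F)(F)O[C@H:6]([CH:2]=[CH2:3])[B:4]1OCCO1` all of this is kept except the group on C6, now a trifluoromethoxy group bound through its oxygen. In both reactions B4-C6 forms and B4-C3 breaks, while C3-C2 rises to a double bond and C2-C6 drops to a single bond. The varied group thus sits directly on an atom that gains a bond.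

What is open? How high is the barrier in each member? How far have the bonds to boron come at the transition state, taking B4-C6 at the changed atom and then B4-C3? What charge sits on C6 there, and where does each step end?

For the energies, barriers are counted from the minimum at the reactant end of the path; unless something else is named they are given in electronic energy, in the gas phase, at ωB97M-V/def2-TZVP//B3LYP-D3(BJ)/def2-SVP. In the calculation, from the 4-bromophenyl member to the trifluoromethoxy member the barrier in electronic energy above the minimum at the reactant end of the path at ωB97M-V/def2-TZVP//B3LYP-D3(BJ)/def2-SVP in the gas phase goes up by 4.0 kcal/mol, from 40.3 kcal/mol to 44.3 kcal/mol.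

The transition states come next. By bond order is meant the Wiberg bond order in the IAO basis, by charge the IAO charge, at B3LYP-D3(BJ)/def2-SVP. Starting at the changed atom, the bond to ask about is B4-C6, with B4-C3 beside it: the two members are about the same in the share of its change in bond order that B4-C6 has made, the share of its change in bond order that B4-C3 has made, the charge on B4 and the charge on C3, all at the transition state. Within the trifluoromethoxy member, B4-C6 and B4-C3 are about equally far along at the transition state of the trifluoromethoxy member. As for the position along the path, the transition state is central in both members.

On C6 itself, the atom that carries the group, the charge on C6 at the transition state of the 4-bromophenyl member, -0.22 e, is more negative than that at the transition state of the trifluoromethoxy member, -0.05 e.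

For the overall step, the reaction energy in electronic energy between the minima at the two ends of the path at ωB97M-V/def2-TZVP//B3LYP-D3(BJ)/def2-SVP in the gas phase for the 4-bromophenyl member, 4.3 kcal/mol, and that for the trifluoromethoxy member, 4.0 kcal/mol, are about the same.

The 4-bromophenyl member also has a 42.0 kcal/mol barrier in electronic energy above the minimum at the reactant end of the path at B3LYP-D3(BJ)/def2-SVP in the gas phase for the 4-bromophenyl member. The trifluoromethoxy member has a 44.7 kcal/mol barrier in electronic energy above the minimum at the reactant end of the path at B3LYP-D3(BJ)/def2-SVP in the gas phase for the trifluoromethoxy member.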